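`CCC(=O)[N-:8][N+:6](C)=[CH2:2].C[C:1]#[C:5]C(F)(F)F>>CCC(=O)[N:8]1[N:6](C)[CH2:2][C:1](C)=[C:5]1C(F)(F)F`

`CCC(=O)[N-:8][N+:6](C)=[CH2:2].C[C:1]#[C:5]CO>>CCC(=O)[N:8]1[N:6](C)[CH2:2][C:1](C)=[C:5]1CO`

The two reactions shown share their class: either one, taken from left to right as drawn, is a 1,3-dipolar cycloaddition of an azomethine imine to an alkyne.

The one change between the two reactions is the group on C5: a trifluoromethyl group in the trifluoromethyl member, a hydroxymethyl group in the hydroxymethyl member. On the left-hand side of each reaction stand two molecules. One, shared by both members, is the azomethine imine: the methylene carbon C2 is double-bonded to N6, which carries a methyl group and a formal positive charge, and N6 is bonded to N8, which carries a formal negative charge and a propanoyl group. The other is an alkyne with the triple bond C1-C5, a methyl group on C1 and the varied group on C5. The right-hand side of each reaction is a single molecule built on a five-membered ring of two nitrogen and three carbon atoms. Two bonds stand there that the left-hand side lacks: C2-C1 and N8-C5, both new bonds. C2-N6 drops to a single bond, and C1-C5 drops to a double bond. The formal charges on N6 and N8 are gone. The varied group sits directly on C5, an atom whose bonds change: on the left-hand side C5 is an alkyne carbon, on the right-hand side a ring carbon bonded to N8 and double-bonded to C1.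

Neither kind of energy has structures of its own: structures and harmonic frequencies are those of B3LYP-D3(BJ)/def2-SVP; neither the level nor the medium changes: each number is a reaction energy at B3LYP-D3(BJ)/def2-SVP in the gas phase; either member's reaction energy is a difference between the separate, relaxed molecules of the two sides: right-hand side less left-hand side; reaction energies are ranked with their signs, the more negative being the lower, and not ranked at 1.0 kcal/mol or less apart; the zero-point-corrected energy of a molecule is its electronic energy together with what its harmonic vibrations hold at absolute zero. Taken in electronic energy, the reaction energy is -62.3 kcal/mol in the trifluoromethyl member's case and -69.8 kcal/mol in the hydroxymethyl member's: the hydroxymethyl member is lower in reaction energy by 7.5 kcal/mol. In the zero-point-corrected energy the trifluoromethyl member shows a reaction energy of -58.5 kcal/mol, the hydroxymethyl member one of -64.9 kcal/mol: the hydroxymethyl member is lower in reaction energy by 6.4 kcal/mol. The difference, the hydroxymethyl member's reaction energy less the trifluoromethyl member's, is itself a reaction energy: that of a formal exchange, the hydroxymethyl member's reaction run forwards and the trifluoromethyl member's run backwards. The step from electronic energy to the zero-point-corrected energy changes the reaction energy of the trifluoromethyl member by +3.8 kcal/mol and that of the hydroxymethyl member by +4.9 kcal/mol; the difference between the two changes by 1.1 kcal/mol, from -7.5 kcal/mol to -6.4 kcal/mol. For 263 counted pairs from 257 reactions of the class, one reaction energy shifts by 4.4 kcal/mol and a pair's difference by 0.1 kcal/mol (median sizes); in eight pairs out of ten the difference changes by 0.3 kcal/mol at most; a lower member can be named in electronic energy in 197 pairs: in the zero-point-corrected energy the same member is lower in 194, the other in none, and the call is too close in 3; the pairs counted for the class include this pair. If a pair is a new one of this class, no correction is applied: the difference in electronic energy is taken over in the zero-point-corrected energy, and eight times out of ten that misses by 0.3 kcal/mol or less; the lower member stays the lower in 194 of 197 pairs that can be ranked; one reaction energy alone shifts by 4.4 kcal/mol in the median, at least double the 0.1 kcal/mol of a difference; the accuracy of the harmonic treatment is not what these counts test. Held against that rule, this pair's difference changes by 1.1 kcal/mol, outside the rule's 0.3 kcal/mol; in electronic energy as in the zero-point-corrected energy, the lower reaction energy belongs to the hydroxymethyl member.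

How often such an estimate holds was counted on some computed cases of the class; for further cases it may hold less often.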